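Take the step drawn as `CC[C:2]1=[CH:9][CH:4]=[CH:1]C1.NC(=O)[CH:3]=[CH2:8]>>CC[C@:2]12C[C@H:1]([CH:4]=[CH:9]1)[C@H:3](C(N)=O)[CH2:8]2` and look at what sits on the reacting atoms. C2 carries an ethyl group, while C1, at the other end of the diene, bears a hydrogen. A ring of five carbons holds C2, C9, C4 and C1, and a methylene group closes it between C1 and C2. On the other partner, C3 bears the carbamoyl group and C8 is a methylene end.

The step drawn here, read from left to right, is a Diels-Alder reaction.

Which bonds must change? Two new bonds form, C2-C8 and C1-C3. C2-C9, C4-C1 and C8-C3 each drop to a single bond, and C9-C4 rises to a double bond.

What barrier would you expect from the structures alone? The forecaster reasoned that the amide group would pull density out of the alkene and would ease the approach of the diene's filled orbital. It reasoned that the ethyl group on C2 would push density into the diene. The forecaster argued that the new quaternary centre at C2 would take back some of that help. The forecaster expected a barrier under that of a bare alkene partner. For the far end of the path, it expected the exchange of two pi bonds for two sigma bonds to run strongly downhill. The quaternary bridgehead at C2 should temper that slightly.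

So how high is the climb? Unless something else is named, an energy here is an electronic energy at ωB97M-V/def2-TZVP on geometries from B3LYP-D3(BJ)/def2-SVP in the gas phase and a barrier is counted from the separated molecules. The calculation gives the step a barrier of 13.3 kcal/mol in electronic energy above the separated molecules at ωB97M-V/def2-TZVP//B3LYP-D3(BJ)/def2-SVP in the gas phase. The blind forecast of 14.0 kcal/mol for the barrier in electronic energy above the separated molecules at ωB97M-V/def2-TZVP//B3LYP-D3(BJ)/def2-SVP in the gas phase lies 0.7 kcal/mol over the calculated value and counts as a hit.

But where do you start counting? The partners can also set out from their complex, and the calculation then has a barrier of 17.2 kcal/mol in electronic energy above the complex of the two partners at ωB97M-V/def2-TZVP//B3LYP-D3(BJ)/def2-SVP in the gas phase. Counted from the complex of the two partners the barrier in electronic energy at B3LYP-D3(BJ)/def2-SVP in the gas phase is 5.8 kcal/mol higher than counted from the separated molecules. Keep basis-set superposition in mind: with a double-zeta basis, partners that sit close use each other's basis functions, so the complex and the saddle point both come out a few kcal/mol too low relative to the separated molecules.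

Now keep the structures and change the method. Level after level on the same structures (the saddle point and the minima on both sides, from B3LYP-D3(BJ)/def2-SVP), the barrier in electronic energy above the separated molecules in the gas phase reads 8.1 kcal/mol at B3LYP-D3(BJ)/def2-SVP, 12.1 kcal/mol at B3LYP-D3(BJ)/def2-TZVP, 10.9 kcal/mol at M06-2X/6-311+G(d,p), 5.6 kcal/mol at PBE0-D3(BJ)/def2-SVP and 13.3 kcal/mol at ωB97M-V/def2-TZVP.

How far does each method move the number from the one behind the geometries? Going from B3LYP-D3(BJ)/def2-SVP to B3LYP-D3(BJ)/def2-TZVP//B3LYP-D3(BJ)/def2-SVP, in electronic energy in the gas phase, raises the barrier, counted from the separated molecules, by 4.0 kcal/mol. Going from B3LYP-D3(BJ)/def2-SVP to M06-2X/6-311+G(d,p)//B3LYP-D3(BJ)/def2-SVP, in electronic energy in the gas phase, raises the barrier, counted from the separated molecules, by 2.8 kcal/mol. Going from B3LYP-D3(BJ)/def2-SVP to PBE0-D3(BJ)/def2-SVP//B3LYP-D3(BJ)/def2-SVP, in electronic energy in the gas phase, lowers the barrier, counted from the separated molecules, by 2.5 kcal/mol.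

And what about a solvent? Take the polar one. The barrier, counted from the separated molecules, rises by 1.2 kcal/mol on the way from the gas phase into a conductor-like polarizable continuum model of acetonitrile, at B3LYP-D3(BJ)/def2-SVP, in electronic energy. The barrier, counted from the separated molecules, rises by 2.2 kcal/mol on the way from the gas phase into the SMD (solvation model based on density) continuum model of acetonitrile, at B3LYP-D3(BJ)/def2-SVP, in electronic energy.

Then take the second solvent. The barrier, counted from the separated molecules, moves by 0.7 kcal/mol on the way from the gas phase into a conductor-like polarizable continuum model of toluene, at B3LYP-D3(BJ)/def2-SVP, in electronic energy: the two values count as about the same. The barrier, counted from the separated molecules, rises by 2.0 kcal/mol on the way from the gas phase into the SMD (solvation model based on density) continuum model of toluene, at B3LYP-D3(BJ)/def2-SVP, in electronic energy.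

Where does the step lead? The calculation reaches a -29.9 kcal/mol reaction energy in electronic energy between the separate, relaxed molecules of the two sides at ωB97M-V/def2-TZVP//B3LYP-D3(BJ)/def2-SVP in the gas phase. The blind forecast of -37.0 kcal/mol for the reaction energy in electronic energy between the separate, relaxed molecules of the two sides at ωB97M-V/def2-TZVP//B3LYP-D3(BJ)/def2-SVP in the gas phase lies 7.1 kcal/mol under the calculated value. The path itself has a -25.9 kcal/mol reaction energy in electronic energy between the minima at the two ends of the path at ωB97M-V/def2-TZVP//B3LYP-D3(BJ)/def2-SVP in the gas phase. The geometry method has a -21.4 kcal/mol reaction energy in electronic energy between the minima at the two ends of the path at B3LYP-D3(BJ)/def2-SVP in the gas phase.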